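The bonds at issue in `CC(=O)[C:8]1=[CH:2][CH2:12][CH2:4][CH:7]=[C:13]1C.N#C/[CH:5]=[CH:6]\C#N>>CC(=O)[c:8]1[cH:2][cH:12][cH:4][cH:7][c:13]1C.N#C[CH2:5][CH2:6]C#N` are these: H12-C5 forms, H4-C6 forms, H12-C12 breaks and C4-H4 breaks. The step drawn here, read from left to right, is a transfer of two hydrogens from a dihydroarene to an alkene, drawn as one step. Partner A is `CC(=O)[C:8]1=[CH:2][CH2:12][CH2:4][CH:7]=[C:13]1C`, which bears C2, C4, C7, C8, H4, H12, C12 and C13, and partner B is `N#C/[CH:5]=[CH:6]\C#N`, which bears C5 and C6.

Read from the drawing, partner A is a six-membered ring in which C8-C2 and C7-C13 are drawn double. The acetyl group stands on C8 and the methyl group on C13, two ring atoms bonded to each other. H12 sits on C12 and H4 on C4, and these two carbons are neighbours in the ring. In partner B, C5 and C6 are joined by a double bond, and each carries one cyano group; C5-C6 drops to a single bond in the product. The drawing sends H12 to C5 and H4 to C6.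

The structures leave several matters open. How long are the four bonds at the saddle point? Do the two hydrogens travel as a pair, or does one cross alone? Which partner gives up charge, and what does bending each into shape cost?

The optimised structure has H12-C5 at 1.52 Å and H4-C6 at 1.49 Å and H12-C12 at 1.28 Å and C4-H4 at 1.30 Å at the transition state, and it carries a single imaginary frequency of 1210i cm-1. The two breaking bonds start from H12-C12 at 1.10 Å at the reactant end of the path and C4-H4 at 1.11 Å. The two forming bonds arrive at H12-C5 at 1.10 Å at the product end of the path and H4-C6 at 1.10 Å.

How far has each bond come? The charges are IAO charges and the bond orders are of Wiberg's kind, in the IAO basis, at B3LYP-D3(BJ)/def2-SVP. For the two forming bonds, the bond order of H12-C5 at the transition state, 0.33, and that of H4-C6, 0.36, are about the same. For the two breaking bonds, the bond order of H12-C12 at the transition state, 0.56, and that of C4-H4, 0.54, are about the same. Along the path H4-C6 and H12-C5 change together, and along the path C4-H4 and H12-C12 change together. The path runs in one stage. The four forming and breaking bonds have made 39% of their change in bond order on average at the transition state, and the transition state is early.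

The direction of electron flow comes next. Partner A has given up 0.32 e of charge at the transition state, and partner B has taken up 0.32 e of charge at the transition state. Among the frontier orbitals, the gap from the HOMO of partner A to the LUMO of partner B at B3LYP-D3(BJ)/def2-SVP, 2.9 eV, is smaller than the gap from the HOMO of partner B to the LUMO of partner A at B3LYP-D3(BJ)/def2-SVP, 7.0 eV.

What remains is the height of the climb. Unless something else is named, barriers are counted from the separated molecules and given in free energy (low modes after Grimme, 1 M), in the gas phase, at M06-2X/def2-TZVP//B3LYP-D3(BJ)/def2-SVP. The calculation places the step at a 37.4 kcal/mol barrier at M06-2X/def2-TZVP//B3LYP-D3(BJ)/def2-SVP in the gas phase, in free energy (low modes after Grimme, 1 M), above the separated molecules. As for the cost of bending the partners, the 38.5 kcal/mol of electronic energy to distort partner A, the 12.4 kcal/mol of electronic energy to distort partner B and the electronic interaction energy of -31.8 kcal/mol between them add up to the barrier of 19.1 kcal/mol in electronic energy above the separated molecules at B3LYP-D3(BJ)/def2-SVP in the gas phase. The step closes with a reaction energy of -38.3 kcal/mol at M06-2X/def2-TZVP//B3LYP-D3(BJ)/def2-SVP in the gas phase, in free energy (low modes after Grimme, 1 M), between the separate, relaxed molecules of the two sides.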